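`C[N:4]1[C:7](=[O:9])[C:1](=O)[C:3](CC#N)=[C:8]1C(F)(F)F`

Read the groups off the ring. N4 carries a methyl group, and it is bonded to C7 and C8. C7 is a carbonyl carbon with O9 on it, and its other neighbour C1 is a carbonyl carbon too. C3 sits next to C1 and carries the cyanomethyl group. C8 sits next to N4 and carries the trifluoromethyl group, and C3 and C8 share the ring double bond. The reactant has a five-membered ring. As drawn: `C[N:4]1[C:7](=[O:9])[C:1](=O)[C:3](CC#N)=[C:8]1C(F)(F)F>>C/[N:4]=[C:8](\C(F)(F)F)[C:3](CC#N)=[C:1]=O.[C-:7]#[O+:9]`. The step drawn here, read from left to right, is a loss of carbon monoxide from a pyrrole-2,3-dione to an imidoylketene. Two bonds break, N4-C7 and C7-C1, and that leaves C7 bonded to O9 alone. In the drawing N4-C8 rises to a double bond, C1-C3 rises to a double bond, C7-O9 rises to a triple bond, and C3-C8 drops to a single bond.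

From these structures the forecaster reasoned that C7-C1 should be the weak link, since it joins two carbonyl carbons. The forecaster reasoned that N4-C7 would hold on as an amide bond until C7 had largely detached from C1. So C7-C1 should lengthen first, with N4-C7 following later, and the path would run in two stages. The forecaster judged that the transition state would be central. The forecaster expected the barrier to pay for a strong carbon-carbon bond and an amide bond, since both would have to go before the new bonds were fully formed. The forecaster expected the trifluoromethyl and cyanomethyl groups to act as spectators.

Now follow the path. What follows is electronic energy at B3LYP-D3(BJ)/def2-SVP in the gas phase, with each barrier counted from the minimum at the reactant end of the path, wherever nothing else is named. By bond order is meant the Wiberg bond order in the IAO basis, by charge the IAO charge. Watch N4-C7 and C7-C1: once 50% of the stretch of the path in which the bonds change lies behind, the electronic energy at B3LYP-D3(BJ)/def2-SVP in the gas phase has come to 49.5 kcal/mol above the minimum at the reactant end of the path; N4-C7 measures 2.07 Å (bond order 0.34), C7-C1 measures 2.16 Å (0.33).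

Where does the transition state lie on this stretch? 61% of the stretch of the path in which the bonds change lies before the transition state. The blind forecast that the transition state would be central does not hold: early or late is judged here by the bond orders: on average the two breaking bonds have come 77% of their way at the transition state (early under 40%, late over 60%), which makes it late; the place on the way, in per cent of the stretch, is a second measure. How high is the climb to it? The calculation yields a 47.2 kcal/mol barrier in electronic energy above the minimum at the reactant end of the path at ωB97M-V/def2-TZVP//B3LYP-D3(BJ)/def2-SVP in the gas phase. Beside that barrier stands a 50.2 kcal/mol barrier in electronic energy above the minimum at the reactant end of the path at B3LYP-D3(BJ)/def2-SVP in the gas phase. The blind forecast of 40.0 kcal/mol for the barrier in electronic energy above the minimum at the reactant end of the path at B3LYP-D3(BJ)/def2-SVP in the gas phase turned out 10.2 kcal/mol too low.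

In what sequence do N4-C7 and C7-C1 change? N4-C7 has made half of its change by 34% of the stretch of the path in which the bonds change. C7-C1 has made half of its change by 42% of that stretch. The blind forecast that C7-C1 would change before N4-C7 along the path has these numbers leaning against it: they put N4-C7 ahead, though not by enough on every measure for a firm call. On the shape of the path: the forecast that the path would run in two stages does not hold: the path runs in one stage.

Look again at N4-C7 and C7-C1: once 98% of the stretch of the path in which the bonds change lies behind, the electronic energy at B3LYP-D3(BJ)/def2-SVP in the gas phase has come to 46.7 kcal/mol above the minimum at the reactant end of the path; N4-C7 measures 2.51 Å (bond order 0.10), C7-C1 measures 2.76 Å (0.04). From the point at 98% of that stretch the energy has 5.4 kcal/mol yet to fall to the minimum at the product end of the path. The calculation gives a 41.3 kcal/mol reaction energy in electronic energy between the minima at the two ends of the path at B3LYP-D3(BJ)/def2-SVP in the gas phase. B3LYP-D3(BJ)/def2-SVP puts this step's reaction energy too high: on the same geometries ωB97M-V/def2-TZVP gives +32.3 kcal/mol.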